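Look at what you have on the board: `CC/[C:9]([CH-:5][N+:8]#[C:4]C)=[N:1]\C>>CC[c:9]1[cH:5][n:8][c:4](C)[n:1]1C`. C4 carries a methyl group and is triply bonded to N8, which bears the formal positive charge. N1 carries a methyl group as well and is doubly bonded to C9, and C9 carries an ethyl group. C5 links C9 to N8, holds one hydrogen and bears the formal negative charge. As drawn, from left to right, this step is a ring closure of a C-imidoyl nitrile ylide to an imidazole.

What has to change? You need one new bond, C4-N1, and no bond breaks. The product is a five-membered ring. Within it, C5-C9 gains double-bond character and C9-N1 drops to a single bond, while C4-N8 starts out as a triple bond and ends up as a ring bond.

Before we go on, a word on terms: by bond order is meant the Wiberg bond order in the IAO basis, by charge the IAO charge, at B3LYP-D3(BJ)/def2-SVP. Now ask yourselves: how far apart are the two closing atoms at the saddle point, how far has the new bond come, and what are the bonds around it doing? What about the charges on the atoms that meet? And how high is the climb?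

Take the distance. The calculation has C4-N1 at 2.64 Å at the transition state, set against C4-N1 at 1.38 Å at the product end of the path. And the new bond? C4-N1 stands at 8% of its change in bond order at the transition state, with a C4-N1 bond order of 0.17. Around it you find a C5-C9 bond order of 1.14, a C4-N8 bond order of 2.07 and a C9-N1 bond order of 1.72. So where on the path are we? The transition state is early.

Turn to the charges. C4 starts with a charge of 0.02 e on C4 at the reactant end of the path and then has a charge of 0.08 e on C4 at the transition state. N1 starts with a charge of -0.32 e on N1 at the reactant end of the path and then has a charge of -0.33 e on N1 at the transition state.

Now the energies. Note the convention: the level is ωB97M-V/def2-TZVP//B3LYP-D3(BJ)/def2-SVP in the gas phase and the energies are given in electronic energy, unless something else is named; a barrier is counted from the minimum at the reactant end of the path. How high is the climb? This ring closure has a barrier in electronic energy above the minimum at the reactant end of the path at ωB97M-V/def2-TZVP//B3LYP-D3(BJ)/def2-SVP in the gas phase that comes to 1.0 kcal/mol. And where does the step end? The imidazole stands at the end of the path with a reaction energy in electronic energy between the minima at the two ends of the path at ωB97M-V/def2-TZVP//B3LYP-D3(BJ)/def2-SVP in the gas phase that comes to -68.5 kcal/mol.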